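Which bonds have to be made and broken in `CC/[C:4](=[N:1]\C)[C:8](C)=[N+:5]=[N-:3]>>CC[c:4]1[n:1](C)[n:3][n:5][c:8]1C`?

The step drawn here, read from left to right, is a ring closure of an alpha-diazoimine to a 1,2,3-triazole.

One new bond stands on the product side: N1-N3. No pair of atoms bonded on the left stands unbonded on the right, and no link between atoms is gone.

What happens to the bonds between the atoms that stay joined? With the product written in alternating single and double bonds, N1-C4 drops to a single bond and C4-C8 rises to a double bond. The double bond from the diazo carbon to its nitrogen also drops to a single bond.

What are the two molecules? The left side is one open-chain molecule in which C4 is the imine carbon, C8 the diazo carbon, N5 the inner diazo nitrogen and N3 the terminal one. It carries a formal positive charge on N5 and a formal negative charge on N3. The right side is one neutral five-membered ring with three adjacent nitrogen atoms.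

What sits at the reacting atoms? N1 bears a methyl group, and N3 bears no substituent.

In this class one molecule becomes another; the geometries, the harmonic frequencies and the energies all come from one level, B3LYP-D3(BJ)/def2-SVP in the gas phase; a reaction energy here is the product side's energy less the reactant side's, taken between the reactant and the product, each at its lowest located minimum.

In electronic energy the reaction energy is -26.0 kcal/mol, with zero-point energy -24.1 kcal/mol: this step's correction comes to +1.9 kcal/mol.

Zero-point energy is what vibrations hold even at absolute zero; as many molecules leave as entered, and what changes is how stiff the vibrations are.

Over all 14,077 computed steps in which one molecule becomes another, whatever their class, none larger than 26 non-hydrogen atoms, around a median of 0.0 kcal/mol, four in five of the corrections lie from -0.9 kcal/mol to +1.8 kcal/mol; where no class is known, nothing is added to the electronic reaction energy; keep a margin of 1.8 kcal/mol.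

Set apart as this class, 92 counted steps show a median correction of +2.1 kcal/mol, with +1.8 kcal/mol to +2.5 kcal/mol for four in five; this step lies inside that range.

To estimate the reaction energy with zero-point energy of a further step of this class, add 2.1 kcal/mol to its electronic reaction energy and allow 0.4 kcal/mol (how far that range reaches from its median); what the margin covers is the correction's spread, not the error of a reaction energy.

Here the rule by the count of molecules leaves -26.0 kcal/mol as it stands, and the calculation gives -24.1 kcal/mol: a gap of 1.9 kcal/mol, outside that rule's margin of 1.8 kcal/mol.

Worked with the class's median, -26.0 kcal/mol plus 2.1 kcal/mol comes to -23.9 kcal/mol, 0.2 kcal/mol from the computed -24.1 kcal/mol, inside the class's margin of 0.4 kcal/mol; here the class's rule comes nearer.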